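The forecaster thought first of a ring closure within one molecule, in which the alkene carbon that carries the methyl group would reach across to the inner alkyne carbon. The starting structure is `C/C=C(\O)C#CN`, with labels `C/[CH:3]=[C:9](\O)[C:5]#[C:7][NH2:1]`, and the product is `CC1C(O)=C1[C-]=[NH2+]`, with labels `C[CH:3]1[C:5]([C-:7]=[NH2+:1])=[C:9]1O`. As drawn, C3-C5 forms and closes a ring of three carbons, C3, C5 and C9. None of the drawn bonds is given up altogether. C9-C3 drops to a single bond, C9-C5 rises to a double bond, C5-C7 drops to a single bond and N1-C7 rises to a double bond. The product as drawn has a formal negative charge on C7 and a formal positive charge on N1. The hydroxyl group stays on C9 and the methyl group stays on C3.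

Now the reasoning toward the guesses. The forecaster reasoned that a small unsaturated ring would be costly to build. It reasoned that the separated charges of the product would get help from the amino group alone, and that the hydroxyl group would do nothing for the negative carbon. The forecaster judged the starting enol-ynamine to be a relaxed conjugated chain. The product side should then lie well above the reactant side, so the transition state was expected to look like the product. The forming bond should at that point already be much shorter than a nonbonded contact, yet it was expected to stay longer than the finished ring bond. The forecaster argued that the linear alkyne would have to bend into the ring, and that this cost would come on top of the ring penalty and the charge separation when guessing the barrier.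

On to the calculation, geometry before energy. The reacting atoms form a ring of three atoms at the saddle point, and the path runs in one stage. The optimised saddle point has a single imaginary frequency of 399i cm-1. For the new bond it shows a C3-C5 distance of 1.83 Å at the transition state, against a C3-C5 distance of 1.58 Å at the product end of the path. The blind forecast of 1.85 Å for C3-C5 at the transition state was 0.02 Å too long, which counts as a hit.

A note on terms for what comes next: by bond order is meant the Wiberg bond order in the IAO basis, by charge the IAO charge, at B3LYP-D3(BJ)/def2-SVP. The new bond has a C3-C5 bond order of 0.59 at the transition state, and C3-C5 has made 68% of its change in bond order. The bonds around it that shift their order show a C9-C3 bond order of 1.16, a C9-C5 bond order of 1.51 and a C5-C7 bond order of 1.57. On the nitrogen side there is an N1-C7 bond order of 1.47. As for where the saddle point sits on the path, the blind forecast that the transition state would be late holds: the saddle point is late.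

The charges on the two carbons that join are worth writing down in pairs. C3 carries a charge of -0.17 e on C3 at the reactant end of the path and a charge of -0.14 e on C3 at the transition state. C5 carries a charge of -0.17 e on C5 at the reactant end of the path and a charge of -0.13 e on C5 at the transition state.

Energies next, with the convention stated once: what follows is electronic energy at ωB97M-V/def2-TZVP on geometries from B3LYP-D3(BJ)/def2-SVP in the gas phase wherever nothing else is named, with each barrier counted from the minimum at the reactant end of the path. Between the two ends the calculation finds a reaction energy in electronic energy between the minima at the two ends of the path at ωB97M-V/def2-TZVP//B3LYP-D3(BJ)/def2-SVP in the gas phase that comes to 40.6 kcal/mol. For the climb I keep all three functionals in my notes. One gives a 46.1 kcal/mol barrier in electronic energy above the minimum at the reactant end of the path at B3LYP-D3(BJ)/def2-SVP in the gas phase. Another gives a 50.0 kcal/mol barrier in electronic energy above the minimum at the reactant end of the path at M06-2X/def2-TZVP//B3LYP-D3(BJ)/def2-SVP in the gas phase. The reference value is a 47.7 kcal/mol barrier in electronic energy above the minimum at the reactant end of the path at ωB97M-V/def2-TZVP//B3LYP-D3(BJ)/def2-SVP in the gas phase. Set against that number, the blind forecast of 55.0 kcal/mol for the barrier in electronic energy above the minimum at the reactant end of the path at ωB97M-V/def2-TZVP//B3LYP-D3(BJ)/def2-SVP in the gas phase was 7.3 kcal/mol too high.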